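In the nitrile oxide `FC(F)(F)[C:7]#[N+:6][O-:4]`, C7 bears a trifluoromethyl group and is triply bonded to N6, which carries a formal positive charge and is bonded to O4, which carries a formal negative charge. In the alkene `CC(=O)/[CH:2]=[CH:8]/Cl`, C2 bears an acetyl group, C8 bears a chlorine atom, each of the two holds one hydrogen, and the acetyl group and the chlorine are drawn trans across the double bond between them. The product side is the single molecule `CC(=O)[C@H:2]1[O:4][N:6]=[C:7](C(F)(F)F)[C@@H:8]1Cl`. The step drawn here, read from left to right, is a 1,3-dipolar cycloaddition of a nitrile oxide to an alkene. The product is a five-membered ring of C2, O4, N6, C7 and C8, and its atoms carry no formal charge as drawn. C7-C8 forms, linking the carbon with the trifluoromethyl group to the carbon with the chlorine, and O4-C2 forms, placing the oxygen on the carbon with the acetyl group. No bond breaks: C7-N6 drops to a double bond and C8-C2 drops to a single bond. Both C2 and C8 are drawn as stereocentres. By reaction energy is meant the difference between the separate, relaxed molecules of the two sides; only the level of the energy changes: the geometries are those of B3LYP-D3(BJ)/def2-SVP; the comparison is of electronic energies in the gas phase. From B3LYP-D3(BJ)/def2-SVP to B3LYP-D3(BJ)/def2-TZVP this step's reaction energy goes from -44.5 kcal/mol to -39.9 kcal/mol: the reaction energy shifts by +4.6 kcal/mol. Among the 1,539 steps counted for this class, shifts run from +3.3 kcal/mol to +5.6 kcal/mol in eight cases of ten, with a median of +4.4 kcal/mol; this step, one of those counted, lies inside that span. With a further step of this class in hand, the reaction energy at B3LYP-D3(BJ)/def2-TZVP is estimated as the one at B3LYP-D3(BJ)/def2-SVP plus 4.4 kcal/mol; the margin is 1.2 kcal/mol (how far the span above reaches from its median); the margin is on the shift between the two levels alone, not on how accurate either level is. Worked on this step, -44.5 kcal/mol plus 4.4 kcal/mol makes -40.1 kcal/mol, against -39.9 kcal/mol at B3LYP-D3(BJ)/def2-TZVP; 0.2 kcal/mol apart, inside the margin. This step's reaction energy is better taken from ωB97M-V/def2-TZVP, which on the same geometries gives -51.9 kcal/mol.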